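One bond has to break in `C[C:6]1=[C-:1][NH+:8]=[CH:5][C@@H:3]1C>>C[C:6]#[C:1][NH:8]/[CH:5]=[CH:3]\C`, and that bond is C3-C6; the other changes are changes of order in bonds that stay in place, and no pair of atoms that is unbonded in the reactant ends up bonded.

The reactant `C[C:6]1=[C-:1][NH+:8]=[CH:5][C@@H:3]1C` is drawn as a five-membered ring. Going round it from C6 one meets C1, N8, C5 and C3, and C3 is bonded back to C6. Methyl groups stand on C6 and on C3. C5 and C3 each carry one hydrogen, and C3 is a stereocentre. C1 bears the formal negative charge, and N8, which carries a hydrogen, bears the formal positive charge.

The product `C[C:6]#[C:1][NH:8]/[CH:5]=[CH:3]\C` is an open chain that runs through C6, C1, N8, C5 and C3, with no formal charges left. C6 keeps its methyl group and C3 keeps its own. Three changes of order go with the loss of C3-C6. C1-C6 rises to a triple bond. C5-C3 rises to a double bond. N8-C5 drops to a single bond.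

The drawings leave open the height of the barrier, its place on the path and the extent of bond change at its top. Barriers are counted from the minimum at the reactant end of the path; unless something else is named they are given in electronic energy, in the gas phase, at B3LYP-D3(BJ)/def2-SVP. Also, by bond order is meant the Wiberg bond order in the IAO basis, by charge the IAO charge.

Along the path the bond to look at is C3-C6, which links the two ring atoms that bear methyl groups. At 25% of the stretch of the path in which the bonds change the electronic energy at B3LYP-D3(BJ)/def2-SVP in the gas phase is 70.9 kcal/mol above the minimum at the reactant end of the path, with C3-C6 at 1.68 Å (bond order 0.82).

At what point of the stretch is C3-C6 half changed? C3-C6 is half changed at 57% of the stretch of the path in which the bonds change.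

Where does the transition state lie? The transition state comes at 65% of that stretch.

How high is it? The climb comes out as an 82.7 kcal/mol barrier in electronic energy above the minimum at the reactant end of the path at B3LYP-D3(BJ)/def2-SVP in the gas phase. Beside it stands an 82.2 kcal/mol barrier in electronic energy above the minimum at the reactant end of the path at ωB97M-V/def2-TZVP//B3LYP-D3(BJ)/def2-SVP in the gas phase.

How far has the bond change come at the transition state? Judged by how far the bond change has come at the transition state, 61% (under 40% early, over 60% late), the transition state is late; the per cent of the stretch says where it lies on the way, which is another measure. In the calculation, the path runs in one stage.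

On the other side of the saddle point the bond to look at is again C3-C6. At 72% of the stretch of the path in which the bonds change the electronic energy at B3LYP-D3(BJ)/def2-SVP in the gas phase is 82.2 kcal/mol above the minimum at the reactant end of the path, with C3-C6 at 2.02 Å (bond order 0.32). At 72% of that stretch the path is not yet at its end: the energy there lies 98.9 kcal/mol above the minimum at the product end of the path. The calculation gives a reaction energy in electronic energy between the minima at the two ends of the path at B3LYP-D3(BJ)/def2-SVP in the gas phase that comes to -16.7 kcal/mol.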